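`C[C:3]1=[N+:2]([O-:9])CCC1.C/[CH:6]=[CH:4]\[N+](=O)[O-]`

Take the two structures as drawn, and read what sits on the atoms that react. In the ring molecule, C3 carries a methyl group and a double bond to N2. N2 has a formal positive charge, and O9 stands on it with a formal negative charge. Three methylene groups link N2 back to C3, which gives a ring of five atoms. In the open-chain molecule, C4 and C6 share a double bond; C4 carries the nitro group and C6 carries a methyl group. Here is the reaction, with the labels you will need: `C[C:3]1=[N+:2]([O-:9])CCC1.C/[CH:6]=[CH:4]\[N+](=O)[O-]>>C[C@:3]12CCC[N:2]1[O:9][C@@H:6](C)[C@H:4]2[N+](=O)[O-]`.

As drawn, from left to right, this step is a 1,3-dipolar cycloaddition of a nitrone to an alkene.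

Compare the two sides and you can name the changes yourself. Two bonds form, C3-C4 and O9-C6. The new ring runs through C3, C4, C6, O9 and N2, a ring of five atoms. C3-N2 drops to a single bond, and C4-C6 drops to a single bond too. The original ring stays, and it shares C3-N2 with the new one. C3 now holds its methyl group, a ring carbon, N2 and C4. The path you are about to follow is the endo one, with the nitro group as the reference group.

Fix the terms now. The setting, unless another is named: electronic energy, B3LYP-D3(BJ)/def2-SVP, the gas phase, with a barrier measured from the complex of the two partners. Bond orders are Wiberg bond orders in the IAO basis and charges are IAO charges.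

Follow the path from the reactant end, and keep your eye on C3 and C4, and on O9 and C6. 3% into the stretch of the path in which the bonds change, the electronic energy at B3LYP-D3(BJ)/def2-SVP in the gas phase stands at 2.8 kcal/mol above the complex of the two partners; C3-C4 is 2.87 Å long (bond order 0.03), O9-C6 is 2.41 Å long (0.11).

Where does the transition state lie? 49% of the stretch of the path in which the bonds change lies before the transition state.

How long are C3-C4 and O9-C6 at that place? 49% into the stretch of the path in which the bonds change, the electronic energy at B3LYP-D3(BJ)/def2-SVP in the gas phase stands at 13.7 kcal/mol above the complex of the two partners; C3-C4 is 2.36 Å long (bond order 0.26), O9-C6 is 1.72 Å long (0.60).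

How high is the climb? The calculation gives a 13.7 kcal/mol barrier above the complex of the two partners, in electronic energy at B3LYP-D3(BJ)/def2-SVP in the gas phase. Right beside it stands a 13.2 kcal/mol barrier above the complex of the two partners, in electronic energy at ωB97M-V/def2-TZVP//B3LYP-D3(BJ)/def2-SVP in the gas phase.

Is this transition state early or late, then? Early or late is judged here by the bond orders: on average the two forming bonds have come 44% of their way at the transition state (early under 40%, late over 60%), which makes it central; the place on the way, in per cent of the stretch, is a second measure. The path runs in one stage.

Now keep watching the same four atoms, C3, C4, O9 and C6. 99% into the stretch of the path in which the bonds change, the electronic energy at B3LYP-D3(BJ)/def2-SVP in the gas phase stands at 6.4 kcal/mol below the complex of the two partners; C3-C4 is 1.59 Å long (bond order 0.91), O9-C6 is 1.45 Å long (0.92).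

The path goes on beyond the point at 99% of that stretch: the energy there is still 3.9 kcal/mol above the minimum at the product end of the path.

For the whole step the calculation finds a reaction energy of -10.3 kcal/mol between the minima at the two ends of the path, in electronic energy at B3LYP-D3(BJ)/def2-SVP in the gas phase. For steps much like this one the more reliable ωB97M-V/def2-TZVP puts the reaction energy about 9 kcal/mol lower than B3LYP-D3(BJ)/def2-SVP does, which would make it about -19 kcal/mol for this step.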